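On the left of `O=C(C(F)(F)F)[C:1](C(=O)C(F)(F)F)=[S+:7][O-:6].N#C[C:4]#[C:3]C#N>>N#C[C:4]1=[C:3](C#N)[O:6][S:7][C:1]1(C(=O)C(F)(F)F)C(=O)C(F)(F)F`, C1 carries two trifluoroacetyl groups and is drawn doubly bonded to S7, which in turn carries O6. C3 and C4 are the two ends of a carbon-carbon triple bond, and each of them bears a cyano group. The step drawn here, read from left to right, is a 1,3-dipolar cycloaddition of a sulfine (a thiocarbonyl oxide) to an alkyne. Partner A is `O=C([C:1](=[S+:7][O-:6])C(=O)C(F)(F)F)C(F)(F)F`, which bears C1, O6 and S7, and partner B is `N#C[C:4]#[C:3]C#N`, which bears C3 and C4.

Which bonds have to change? C1-C4 forms and O6-C3 forms, and these two new bonds close a ring of five atoms: C1, C4, C3, O6 and S7. C1-S7 drops to a single bond. C4-C3 is drawn triple in partner B and double in the ring.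

How far apart are the atoms of the new bonds at the transition state? The optimised structure has 2.33 Å for C1-C4 and 1.93 Å for O6-C3 at the transition state. In the closed ring stand a C1-C4 distance of 1.52 Å at the product end of the path and an O6-C3 distance of 1.34 Å.

How much of the bonding has arrived at that point? The bond orders are of Wiberg's kind, in the IAO basis and the charges are IAO charges, at B3LYP-D3(BJ)/def2-SVP. The two forming bonds have made 32% of their change in bond order on average at the transition state, and the transition state is early. The path has a single stage.

What has become of the multiple bonds of the two partners there? The saddle point holds a C1-S7 bond order of 1.29 at the transition state and a C4-C3 bond order of 2.13.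

Which direction of electron flow between the two partners has the narrower orbital gap? The gap from the HOMO of partner A to the LUMO of partner B at B3LYP-D3(BJ)/def2-SVP, 5.2 eV, is larger than the gap from the HOMO of partner B to the LUMO of partner A at B3LYP-D3(BJ)/def2-SVP, 4.4 eV.

How high is the climb to this structure? Here the level is ωB97M-V/def2-TZVP//B3LYP-D3(BJ)/def2-SVP in the gas phase, energies are told in electronic energy and a barrier is measured from the complex of the two partners, save where something else is named. The climb comes out as a barrier of 29.1 kcal/mol at ωB97M-V/def2-TZVP//B3LYP-D3(BJ)/def2-SVP in the gas phase, in electronic energy, above the complex of the two partners.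

What does it cost to bend each partner into shape, and what comes back from their contact? In the calculation, the 13.3 kcal/mol of electronic energy to distort partner A, the 15.6 kcal/mol of electronic energy to distort partner B and the electronic interaction energy of -13.0 kcal/mol between them add up to the barrier of 15.9 kcal/mol in electronic energy above the separated molecules at B3LYP-D3(BJ)/def2-SVP in the gas phase.

Where does the step end? The path closes with a reaction energy of -46.9 kcal/mol at ωB97M-V/def2-TZVP//B3LYP-D3(BJ)/def2-SVP in the gas phase, in electronic energy, between the minima at the two ends of the path.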